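The reactant `[O:4]=[CH:9][C:2]1([CH:1]=[O:7])CC1` carries two formyl groups on one carbon of a cyclopropane ring. That carbon is C2, and it has no hydrogen of its own. One formyl group consists of C9, its hydrogen H9 and its oxygen O4. The other consists of C1 and its oxygen O7. The products are carbon monoxide, `[C-]#[O+]`, and the enol `[OH:7][CH:1]=[C:2]1CC1`, in which C2 holds a double bond that points out of the three-membered ring. With labels the step is `C1C[C:2]1([CH:9]=[O:4])[CH:1]=[O:7]>>[O+:4]#[C-:9].C1C[C:2]1=[CH:1][OH:7]`.

Three bonds change as drawn. O7-H9 forms, C9-H9 breaks and C2-C9 breaks. In the drawn structures O7-C1 drops to a single bond, C1-C2 rises to a double bond and C9-O4 rises to a triple bond. The atoms H9, C9, C2, C1 and O7 make up a ring of five atoms at the transition state, so the hydrogen passes from one formyl group to the oxygen of the other while C9 leaves with O4.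

What would one expect from the structures alone? The forecaster reasoned that the hydrogen would have to travel within a cramped five-membered arrangement. It reasoned that the bond from C9 to its hydrogen should be hard to break and that the bond to the quaternary carbon should not be weak. The forecaster thought that nothing in the substrate would steady a developing charge at C2 or C9 apart from the forming enol. The forecaster concluded that the barrier should lie above those of common pericyclic hydrogen shifts. On timing, the forecaster expected the hydrogen to move away from C9 and become shared with O7, and it expected the carbon-carbon bond to open only afterwards. The forecaster pictured a path that would pass a single transition state in two stages, hydrogen migration and then scission. The forecaster judged that the energy change would be somewhat unfavourable, so the transition state should sit about midway.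

Two conventions apply to what the calculation gives: barriers are counted from the minimum at the reactant end of the path; unless something else is named they are given in electronic energy, in the gas phase, at B3LYP-D3(BJ)/def2-SVP, and the bond orders are of Wiberg's kind, in the IAO basis.

The path starts at the reactant end, where the thing to look at is the distance from H9 to O7 and the state of the two bonds at C9. There, 2% into the stretch of the path in which the bonds change, the electronic energy at B3LYP-D3(BJ)/def2-SVP in the gas phase stands at 21.0 kcal/mol above the minimum at the reactant end of the path; O7-H9 is 1.91 Å long (bond order 0.03), C9-H9 is 1.11 Å long (0.88), C2-C9 is 1.64 Å long (0.88).

The next question is where the top of the path lies. The calculation places it as follows: the transition state lies at 39% of the stretch of the path in which the bonds change. On its character, the blind forecast that the transition state would be central holds: judged by how far the bond changes have come, the transition state is central. The climb comes out as a barrier of 53.5 kcal/mol in electronic energy above the minimum at the reactant end of the path at B3LYP-D3(BJ)/def2-SVP in the gas phase, and beside it stands a barrier of 55.7 kcal/mol in electronic energy above the minimum at the reactant end of the path at ωB97M-V/def2-TZVP//B3LYP-D3(BJ)/def2-SVP in the gas phase. On the height, the blind forecast of 50.0 kcal/mol for the barrier in electronic energy above the minimum at the reactant end of the path at B3LYP-D3(BJ)/def2-SVP in the gas phase came out 3.5 kcal/mol too low.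

How do the two bonds to H9 stand at the top? According to the calculation, O7-H9 and C9-H9 are about equally far along at the transition state. On the sequence, the blind forecast that C9-H9 would change before O7-H9 along the path stays open: the calculation does not settle it. On the shape of the path, the forecast that the path would run in two stages does not hold: along the path the bonds change in one stage.

What remains to look at is the product end, where C9 and O4 depart and the former H9 rests on O7: 97% into the stretch of the path in which the bonds change, the electronic energy at B3LYP-D3(BJ)/def2-SVP in the gas phase stands at 34.7 kcal/mol above the minimum at the reactant end of the path; O7-H9 is 0.97 Å long (bond order 0.80), C9-H9 is 2.08 Å long (0.06), C2-C9 is 2.53 Å long (0.08).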